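The forecaster had the reaction as drawn in front of it: `CC(=O)c1ccc[c:8]([O:3]/[C:7](C(F)(F)F)=[N:6]/C)c1>>CC(=O)c1ccc[c:8]([N:6](C)[C:7](C(F)(F)F)=[O:3])c1`. It was also told that C8-N6 forms and C8-O3 breaks. It saw no number of the calculation.

What do the structures show? C8 is a ring carbon of the aryl group and carries O3. O3 is bonded to C7, which bears the trifluoromethyl group and is drawn double to N6. N6 carries a methyl group, and an acetyl group sits on the ring, meta to C8. On the product side N6 holds C8, its methyl group and C7, while C7 is drawn double to O3. O3-C7 rises to a double bond and C7-N6 drops to a single bond.

The step drawn here, read from left to right, is a Chapman rearrangement.

What should such a step cost? The forecaster pictured the aryl group sliding from O3 to N6 across C7. It pictured C8, O3, C7 and N6 joined in one ring at the saddle point. The forecaster argued that this geometry would force poor orbital overlap at C8. It thought the aryl ring would also have to give up some delocalization there. The forecaster reasoned that the trifluoromethyl group would make O3 a better leaving group. It expected the same group to make N6 a weaker nucleophile. The forecaster judged that the acetyl group would help only mildly from its meta position. It expected a costly step, with the fluorinated group tempering that cost somewhat.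

What should the two changing bonds look like at the saddle point? The forecaster reasoned that the ring would keep both long and nearly equal. It expected C8-O3 to be slightly shorter than C8-N6. It concluded that the transition state would be central.

How high is the climb in the calculation? Unless something else is named, barriers are counted from the minimum at the reactant end of the path and given in electronic energy, in the gas phase, at ωB97M-V/def2-TZVP//B3LYP-D3(BJ)/def2-SVP. The computed path has a 44.4 kcal/mol barrier at ωB97M-V/def2-TZVP//B3LYP-D3(BJ)/def2-SVP in the gas phase, in electronic energy, above the minimum at the reactant end of the path. The blind forecast of 36.0 kcal/mol for the barrier in electronic energy above the minimum at the reactant end of the path at ωB97M-V/def2-TZVP//B3LYP-D3(BJ)/def2-SVP in the gas phase proved 8.4 kcal/mol too low.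

Where does the step end up? The calculation arrives at a reaction energy of -18.2 kcal/mol at ωB97M-V/def2-TZVP//B3LYP-D3(BJ)/def2-SVP in the gas phase, in electronic energy, between the minima at the two ends of the path.

What does the path look like on the way? The path has a single stage. Its saddle point carries a single imaginary frequency of 619i cm-1. The motion across it is shared out as well: of the stretching of the two forming and breaking bonds in the imaginary mode, C8-O3 makes up 60%.

How long is the breaking bond? It enters with C8-O3 at 1.39 Å at the reactant end of the path. It then opens to C8-O3 at 1.79 Å at the transition state. The forecast of 1.95 Å for C8-O3 proved 0.16 Å too long.

And the forming bond? The optimised structure has C8-N6 at 1.92 Å. The forecast of 2.05 Å for C8-N6 proved 0.13 Å too long, which counts as a hit. The path ends with C8-N6 at 1.43 Å at the product end of the path.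

How is the electron density shared at that point? A word on the measures comes here: charges are IAO charges and bond orders are Wiberg bond orders in the IAO basis, at B3LYP-D3(BJ)/def2-SVP. The migrating carbon shows C8-N6 with a bond order of 0.46 at the transition state and C8-O3 with a bond order of 0.50. C7 itself shows O3-C7 with a bond order of 1.32 and C7-N6 with a bond order of 1.58. The oxygen starts with a charge of -0.30 e on O3 at the reactant end of the path and reaches a charge of -0.39 e on O3 at the transition state. The nitrogen starts with a charge of -0.30 e on N6 at the reactant end of the path and reaches a charge of -0.23 e on N6 at the transition state.

How far has each bond come? C8-N6 stands at 46% of its change in bond order, and C8-O3 stands at 48% of its change in bond order. On average the two forming and breaking bonds stand at 47% of their change in bond order. The calculation assigns a synchronicity of 0.98 at the transition state. C8-O3 and C8-N6 are about equally far along at the transition state. The blind forecast that the transition state would be central holds: the transition state is central.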